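Let us put both reactions on the board and read them as drawn. The tert-butyl member is `CC(C)(C)[S-:2].[CH3:6][Br:1]>>CC(C)(C)[S:2][CH3:6].[Br-:1]`, and the hydrogen member is `[SH-:2].[CH3:6][Br:1]>>[SH:2][CH3:6].[Br-:1]`. In each, a sulfur anion meets bromomethane. S2-C6 forms, C6-Br1 breaks, and the formal negative charge passes from sulfur to bromide. The carbon under attack carries three hydrogens and the bromine in both cases. The one thing we change sits directly on S2, an atom that gains a bond: a tert-butyl group in one anion, `CC(C)(C)[S-]`, and a single hydrogen in the other, `[SH-]`.

What would one say from the drawings alone? The forecaster reasoned that the alkyl group would push electron density onto sulfur and make the anion a stronger nucleophile. It also reasoned that the charge would be spread over a greater volume, so that giving up the medium's stabilisation on the way to the saddle point should cost less. Against this, the forecaster thought that the three methyl groups might get in the way of the approach, but that a methyl carbon should ask little room of its attacker. The forecaster concluded that the tert-butyl member would have the lower barrier, and it expected the margin to be limited.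

Before any energy goes on the board, our convention: energies are given in electronic energy at ωB97M-V/def2-TZVP//B3LYP-D3(BJ)/ma-def2-SVP (with p functions on hydrogen) in a conductor-like polarizable continuum model of acetonitrile, unless something else is named, and a barrier is counted from the separated molecules; the geometries were optimised in that medium too. On the order of the two barriers, the blind forecast that the tert-butyl member would have the lower barrier holds: the barrier in electronic energy above the separated molecules at ωB97M-V/def2-TZVP//B3LYP-D3(BJ)/ma-def2-SVP (with p functions on hydrogen) in a conductor-like polarizable continuum model of acetonitrile for the hydrogen member, 10.8 kcal/mol, is higher than that for the tert-butyl member, 8.0 kcal/mol. For the size of the gap, the blind forecast of 2.0 kcal/mol for the gap by which the tert-butyl member would lie below the other, both barriers taken in electronic energy above the separated molecules at ωB97M-V/def2-TZVP//B3LYP-D3(BJ)/ma-def2-SVP (with p functions on hydrogen) in a conductor-like polarizable continuum model of acetonitrile, came out 0.8 kcal/mol too small, which counts as a hit. From one member to the other, the barrier in electronic energy above the separated molecules at ωB97M-V/def2-TZVP//B3LYP-D3(BJ)/ma-def2-SVP (with p functions on hydrogen) in a conductor-like polarizable continuum model of acetonitrile of the tert-butyl member lies 2.8 kcal/mol below that of the hydrogen member.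

Now we look at the two saddle points, one bond at a time. The changed group stands on S2. We begin with S2-C6. In the optimised structures, S2-C6 at the transition state of the hydrogen member, 2.64 Å, is shorter than that bond at the transition state of the tert-butyl member, 2.72 Å. For how far that bond has come we need a definition: the bond orders are of Wiberg's kind, in the IAO basis, at B3LYP-D3(BJ)/ma-def2-SVP (with p functions on hydrogen). On that scale, the share of its change in bond order that S2-C6 has made at the transition state of the hydrogen member, 36%, and that at the transition state of the tert-butyl member, 31%, are about the same. As to where the saddle point sits on the path, the transition state is early in both members.

Next, where each step ends. The calculation finds that the reaction energy in electronic energy between the separate, relaxed molecules of the two sides at ωB97M-V/def2-TZVP//B3LYP-D3(BJ)/ma-def2-SVP (with p functions on hydrogen) in a conductor-like polarizable continuum model of acetonitrile for the hydrogen member, -30.6 kcal/mol, is higher than that for the tert-butyl member, -40.3 kcal/mol.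

That leaves the bond to the leaving group, on the far side of C6 from the group we changed. Here C6-Br1 at the transition state of the hydrogen member, 2.35 Å, is longer than that bond at the transition state of the tert-butyl member, 2.29 Å. Which way does that distance go with the barrier in our two members?

In this pair the lower barrier in electronic energy above the separated molecules at ωB97M-V/def2-TZVP//B3LYP-D3(BJ)/ma-def2-SVP (with p functions on hydrogen) in a conductor-like polarizable continuum model of acetonitrile goes with the shorter C6-Br1 distance at the transition state.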